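In `CC(=O)N1[CH2:5][CH:3]=[C:6](C2CC2)[CH2:1]1`, C5 bears H5 and C1 bears H1, and both carbons are bonded to the ring nitrogen, which carries an acetyl group. The two carbons differ in their other neighbours. C1 has C6 beside it, and C6 carries the cyclopropyl group; C5 has C3 beside it, and C3 carries a single hydrogen. The ring as drawn has five members.

The step as drawn is `CC(=O)N1[CH2:5][CH:3]=[C:6](C2CC2)[CH2:1]1>>CC(=O)n1[cH:5][cH:3][c:6](C2CC2)[cH:1]1.[H][H]`. As drawn, from left to right, this step is a loss of dihydrogen from a five-membered ring (a 1,4-elimination across the ring). Reading the two sides against each other, H5-C5 breaks, C1-H1 breaks and H5-H1 forms. C3-C6 drops to a single bond, and C5-C3 and C6-C1 each gain double-bond character, giving the ring of `CC(=O)n1ccc(C2CC2)c1`.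

The drawing tells which bonds change, and it carries no energy. How high does the saddle point of this step lie? What becomes of that figure when the kind of energy changes, when the level of theory changes, and when a solvent continuum enters?

Here the level is ωB97M-V/def2-TZVP//B3LYP-D3(BJ)/def2-SVP in the gas phase, energies are told in electronic energy and a barrier is measured from the reactant at its lowest located minimum, save where something else is named. On that footing the calculation finds a 61.0 kcal/mol barrier above the reactant at its lowest located minimum, in electronic energy at ωB97M-V/def2-TZVP//B3LYP-D3(BJ)/def2-SVP in the gas phase. The saddle point stays one and the same in what comes now, and only the way of quoting it changes.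

Zero-point energy comes in next, and the step then shows a 56.0 kcal/mol barrier above the reactant at its lowest located minimum, in electronic energy with zero-point energy at ωB97M-V/def2-TZVP//B3LYP-D3(BJ)/def2-SVP in the gas phase. Enthalpy brings a 55.6 kcal/mol barrier above the reactant at its lowest located minimum, in enthalpy at ωB97M-V/def2-TZVP//B3LYP-D3(BJ)/def2-SVP in the gas phase. Free energy brings a 56.5 kcal/mol barrier above the reactant at its lowest located minimum, in free energy (harmonic, 1 atm) at ωB97M-V/def2-TZVP//B3LYP-D3(BJ)/def2-SVP in the gas phase. With the low modes treated separately, the step has a 56.4 kcal/mol barrier above the reactant at its lowest located minimum, in free energy (low modes after Grimme, 1 atm) at ωB97M-V/def2-TZVP//B3LYP-D3(BJ)/def2-SVP in the gas phase.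

The standard state of a dissolved species is the fixed concentration to which its free energy is referred, in place of a fixed gas pressure. On that footing the harmonic treatment yields a 56.5 kcal/mol barrier above the reactant at its lowest located minimum, in free energy (harmonic, 1 M) at ωB97M-V/def2-TZVP//B3LYP-D3(BJ)/def2-SVP in the gas phase. The low-mode treatment yields a 56.4 kcal/mol barrier above the reactant at its lowest located minimum, in free energy (low modes after Grimme, 1 M) at ωB97M-V/def2-TZVP//B3LYP-D3(BJ)/def2-SVP in the gas phase.

The same geometries can also be taken to other levels of theory. The barrier in electronic energy above the reactant at its lowest located minimum in the gas phase, always with the saddle point and the minima on both sides as optimised at B3LYP-D3(BJ)/def2-SVP, comes to 58.1 kcal/mol at B3LYP-D3(BJ)/def2-SVP, 62.8 kcal/mol at B3LYP/6-31G(d), 62.4 kcal/mol at ωB97X-D/def2-SVP, 62.7 kcal/mol at ωB97X-D/def2-TZVP and 61.0 kcal/mol at ωB97M-V/def2-TZVP. Counted against the level of the geometry itself, going from B3LYP-D3(BJ)/def2-SVP to B3LYP/6-31G(d)//B3LYP-D3(BJ)/def2-SVP, in electronic energy in the gas phase, raises the barrier, counted from the reactant at its lowest located minimum, by 4.7 kcal/mol. In the same way, going from B3LYP-D3(BJ)/def2-SVP to ωB97X-D/def2-SVP//B3LYP-D3(BJ)/def2-SVP, in electronic energy in the gas phase, raises the barrier, counted from the reactant at its lowest located minimum, by 4.3 kcal/mol. Likewise, going from B3LYP-D3(BJ)/def2-SVP to ωB97X-D/def2-TZVP//B3LYP-D3(BJ)/def2-SVP, in electronic energy in the gas phase, raises the barrier, counted from the reactant at its lowest located minimum, by 4.6 kcal/mol.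

Solvent enters last. Going from the gas phase to a conductor-like polarizable continuum model of acetonitrile at B3LYP-D3(BJ)/def2-SVP, in electronic energy, moves the barrier, counted from the reactant at its lowest located minimum, by 0.7 kcal/mol: the two values count as about the same. Next, going from the gas phase to the SMD (solvation model based on density) continuum model of acetonitrile at B3LYP-D3(BJ)/def2-SVP, in electronic energy, moves the barrier, counted from the reactant at its lowest located minimum, by 0.3 kcal/mol: the two values count as about the same. A second solvent comes now. Going from the gas phase to a conductor-like polarizable continuum model of toluene at B3LYP-D3(BJ)/def2-SVP, in electronic energy, moves the barrier, counted from the reactant at its lowest located minimum, by 0.4 kcal/mol: the two values count as about the same. Then, going from the gas phase to the SMD (solvation model based on density) continuum model of toluene at B3LYP-D3(BJ)/def2-SVP, in electronic energy, moves the barrier, counted from the reactant at its lowest located minimum, by 0.3 kcal/mol: the two values count as about the same.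

What remains is where the step leads, to `CC(=O)n1ccc(C2CC2)c1` and `[H][H]`. The step has a reaction energy of 14.7 kcal/mol between the minima at the two ends of the path, in electronic energy at B3LYP-D3(BJ)/def2-SVP in the gas phase. It has a reaction energy of 16.3 kcal/mol between the minima at the two ends of the path, in electronic energy at ωB97M-V/def2-TZVP//B3LYP-D3(BJ)/def2-SVP in the gas phase.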